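Look at the two molecules before anything else. The first, `C[O:7][C:3]1=[N:2][CH:5]1C`, is a ring of three atoms: C3, N2 and C5. C3 is doubly bonded to N2 and carries a methoxy group through O7. C5 carries a methyl group and a hydrogen. The second molecule is carbon dioxide, `O=[C:6]=[O:8]`, with C6 in the middle and O8 at one end. The product is `C[O:7][C:6](=O)[O:8][CH:5](C)[C:3]#[N:2]`, an open chain with a cyano group at one end and a methyl carbonate at the other.

Which bonds must change to get there? C6-O7 forms and C5-O8 forms. C5-N2 breaks and O7-C3 breaks. You can trace the reacting atoms round a loop, and at the transition state they make a ring of six atoms.

What would you expect from the drawings alone? A forecaster who saw only the structures reasoned that O7 would attack C6 with a lone pair. It reasoned that this contact would weaken the bond from O7 to the ring carbon. The forecaster thought that the ring could not wait once that bond loosened, so the ring bond to nitrogen should open afterwards. O7-C3 was therefore expected to change before C5-N2, and the path was expected to run in two stages over a single saddle. The forecaster judged that the cost of engaging carbon dioxide would be paid back in part by the opening of the ring and by the new cyano group. It expected a central transition state and guessed a barrier on that balance.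

Now walk the path with me. Two conventions come in here. On the energies, energies are given in electronic energy at B3LYP-D3(BJ)/def2-SVP in the gas phase, unless something else is named, and a barrier is counted from the complex of the two partners. On the bonds, charges are IAO charges and bond orders are Wiberg bond orders in the IAO basis.

Where do the four bonds stand at the reactant end? Keep your eye on the ring bond and on the two contacts to carbon dioxide: 4% into the stretch of the path in which the bonds change, the electronic energy at B3LYP-D3(BJ)/def2-SVP in the gas phase stands at 18.4 kcal/mol above the complex of the two partners; C6-O7 is 2.23 Å long (bond order 0.06), C5-O8 is 2.56 Å long (0.01), C5-N2 is 1.84 Å long (0.78), O7-C3 is 1.33 Å long (1.03).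

From here the thing to watch is where the top of the path lies. The transition state comes at 52% of the stretch of the path in which the bonds change. As to its position, the blind forecast that the transition state would be central holds: judged by how far the bond changes have come, the transition state is central.

How high is that top? The saddle point stands for a 50.2 kcal/mol barrier in electronic energy above the complex of the two partners at B3LYP-D3(BJ)/def2-SVP in the gas phase. A second level on the same geometry gives a 57.4 kcal/mol barrier in electronic energy above the complex of the two partners at ωB97M-V/def2-TZVP//B3LYP-D3(BJ)/def2-SVP in the gas phase. On the height, then, the blind forecast of 32.0 kcal/mol for the barrier in electronic energy above the complex of the two partners at B3LYP-D3(BJ)/def2-SVP in the gas phase came out 18.2 kcal/mol too low.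

Which bond moves at which place? For the ring bond and the methoxy transfer, along the path C5-N2 changes before C6-O7. For the ring bond and the other new bond, along the path C5-O8 lags behind C5-N2. You can locate the ring bond more exactly: C5-N2 is half changed at 44% of the stretch of the path in which the bonds change. The bond from the methoxy oxygen to the ring has its own mark: O7-C3 is half changed at 58% of that stretch. Now the sequence of the two breaking bonds. The blind forecast that O7-C3 would change before C5-N2 along the path has the numbers leaning against it: they put C5-N2 ahead, though not by enough on every measure for a firm call. And the shape of the path as a whole? The forecast that the path would run in two stages does not hold: along the path the bonds change in one stage.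

Last, go to the product end and look at the same four bonds again, the carbonate side and the cyano side alike: 100% into the stretch of the path in which the bonds change, the electronic energy at B3LYP-D3(BJ)/def2-SVP in the gas phase stands at 1.2 kcal/mol above the complex of the two partners; C6-O7 is 1.35 Å long (bond order 1.01), C5-O8 is 1.53 Å long (0.87), C5-N2 is 2.59 Å long (0.03), O7-C3 is 2.02 Å long (0.12).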